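Faced with `C[Si](C)(C)/[CH:7]=[CH:1]\[CH2:3][O:4][C:9]#[N:6]>>C[Si](C)(C)[C@@H:7]([CH:1]=[CH2:3])[N:6]=[C:9]=[O:4]`, the forecaster thought of one cyclic array of atoms in which all the bonds would reorganise in concert.

The step drawn here, read from left to right, is a [3,3]-sigmatropic rearrangement of an allylic cyanate or thiocyanate to an isocyanate or isothiocyanate.

The drawing can be read directly. The trimethylsilyl group stands on C7, C7 carries a double bond to C1, C3 is joined through O4 to the cyano carbon C9, and C9 ends in N6. O4-C3 breaks and N6-C7 forms. C1-C7 drops to a single bond, C3-C1 rises to a double bond, C9-O4 rises to a double bond, and N6-C9 drops from a triple to a double bond. The product is an isocyanate with its nitrogen on C7, and the reacting atoms form a ring of six atoms at the transition state.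

The forecaster reasoned that the isocyanate should be considerably more stable than the cyanate. The forecaster pictured the allyl fragment as partly cationic in the transition state. The silyl group was thought to give some stabilisation of that positive character. The barrier should therefore be a little below that of an allyl cyanate without the silyl group. The forecaster expected the breaking oxygen-carbon bond to be clearly stretched at the transition state. The forming nitrogen-carbon bond was thought to be somewhat longer, since nitrogen would attack a substituted carbon bearing silicon. The forecaster concluded that the transition state would be central, since the step should release energy with all its bonds changing in concert.

The height of the climb comes next. The setting, unless another is named: electronic energy, ωB97M-V/def2-TZVP//B3LYP-D3(BJ)/def2-SVP, the gas phase, with a barrier measured from the reactant at its lowest located minimum. For this step the calculation gives a barrier that comes to 18.3 kcal/mol above the reactant at its lowest located minimum, in electronic energy at ωB97M-V/def2-TZVP//B3LYP-D3(BJ)/def2-SVP in the gas phase. The blind forecast of 21.0 kcal/mol for the barrier in electronic energy above the reactant at its lowest located minimum at ωB97M-V/def2-TZVP//B3LYP-D3(BJ)/def2-SVP in the gas phase was 2.7 kcal/mol too high. The step as a whole carries a -26.8 kcal/mol reaction energy between the reactant and the product, each at its lowest located minimum, in electronic energy at ωB97M-V/def2-TZVP//B3LYP-D3(BJ)/def2-SVP in the gas phase.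

The saddle point itself has a single imaginary frequency of 281i cm-1. Its geometry is the next question. The bond that breaks starts from O4-C3 at 1.48 Å at the reactant end of the path, and the optimised saddle point has O4-C3 at 2.02 Å at the transition state. The forecast of 1.95 Å for O4-C3 was 0.07 Å too short, which counts as a hit. The bond that forms reaches N6-C7 at 1.44 Å at the product end of the path, and the saddle point has N6-C7 at 2.50 Å at the transition state. The forecast of 2.15 Å for N6-C7 was 0.35 Å too short.

Charges are IAO charges and bond orders are Wiberg bond orders in the IAO basis, at B3LYP-D3(BJ)/def2-SVP. The two bonds drawn as forming and breaking show N6-C7 with a bond order of 0.16 at the transition state and O4-C3 with a bond order of 0.35. Within the allyl unit the calculation has C3-C1 with a bond order of 1.40 and C1-C7 with a bond order of 1.56. Within the cyanate group stand C9-O4 with a bond order of 1.51 and N6-C9 with a bond order of 2.39. The oxygen of that group carries -0.29 e on O4 at the reactant end of the path and then -0.38 e on O4 at the transition state. Its nitrogen carries -0.33 e on N6 at the reactant end of the path and then -0.41 e on N6 at the transition state.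

The motion at the saddle point comes next. N6-C7 makes up 41% of the stretching of the two forming and breaking bonds in the imaginary mode, and O4-C3 makes up 59% of the stretching of the two forming and breaking bonds in the imaginary mode. Along the path the bonds change in one stage, and along the path N6-C7 lags behind O4-C3. At the transition state, O4-C3 is further along than N6-C7.

How far have the two bonds come? N6-C7 has covered 16% of the way to its product bond order at the transition state, and O4-C3 has covered 58% of the way to its product bond order. The two forming and breaking bonds have made 37% of their change in bond order on average. As for the position of the saddle point on the path, the blind forecast that the transition state would be central does not hold: the transition state is early.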